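`C/[CH:2]=[CH:7]\[CH:9]=[CH2:1].FC(F)[CH:3]=[O:6]>>C[C@@H:2]1[CH:7]=[CH:9][CH2:1][O:6][C@H:3]1C(F)F`

`C/[CH:2]=[CH:7]\[CH:9]=[CH2:1].CC(=O)OC[CH:3]=[O:6]>>CC(=O)OC[C@@H:3]1[C@@H:2](C)[CH:7]=[CH:9][CH2:1][O:6]1`

The pair shown is made of two reactions of a single class: each time, from left to right as drawn, a hetero-Diels-Alder reaction of a diene with a heterodienophile.

Same in both: the left-hand side holds one diene, the chain C1, C9, C7, C2 with a methyl group on C2, plus a partner whose carbonyl joins C3 and O6. The right-hand side of each is a single molecule with a ring of six atoms: O6, C1, C9, C7, C2, C3. For both members, C2-C3 forms and C1-O6 forms. Three double bonds are gone: C2-C7 drops to a single bond, C9-C1 drops to a single bond, and C3-O6 drops to a single bond. C7-C9 rises to a double bond, the one double bond in the ring. Now the one change of group. The difluoromethyl member carries a difluoromethyl group on C3, the acetoxymethyl member an acetoxymethyl group on C3. So on both sides of each reaction the varied group stands directly on an atom whose bonds change; on the right-hand side that atom is the ring carbon between O6 and C2. In the difluoromethyl member, the two fluorines sit on the carbon bonded to C3. In the acetoxymethyl member, a methylene links C3 to the ester oxygen, so the ester unit lies further off.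

Both reaction energies are defined alike: the difference between the separate, relaxed molecules of the two sides, with the left-hand side subtracted; a difference of 1.0 kcal/mol or less is too close to call; above that, the lower reaction energy is the more negative or less positive one; reactants and products keep the structures optimised at B3LYP-D3(BJ)/def2-SVP, at whichever level their energy is computed; what is compared throughout is the electronic reaction energy in the gas phase.

At B3LYP-D3(BJ)/def2-SVP the difluoromethyl member shows a reaction energy of -33.1 kcal/mol, the acetoxymethyl member one of -26.7 kcal/mol: a difference of 6.4 kcal/mol, and the difluoromethyl member lies lower.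

Taken at ωB97M-V/def2-TZVP, the reaction energy is -33.1 kcal/mol in the difluoromethyl member's case and -27.6 kcal/mol in the acetoxymethyl member's; the difference comes to 5.5 kcal/mol, and the lower value belongs to the difluoromethyl member.

Run the acetoxymethyl member's reaction forwards and the difluoromethyl member's backwards, on paper: the energy of that exchange is the acetoxymethyl member's reaction energy less the difluoromethyl member's.

From B3LYP-D3(BJ)/def2-SVP to ωB97M-V/def2-TZVP, 0.0 kcal/mol is the shift of the difluoromethyl member's reaction energy and -0.9 kcal/mol that of the acetoxymethyl member's; the difference between the two changes by 0.9 kcal/mol, from +6.4 kcal/mol to +5.5 kcal/mol.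

For this class the count runs over 1,499 pairs, which draw on 1,358 reactions: a reaction energy shifts by 1.3 kcal/mol in the median, a difference by 0.5 kcal/mol (sizes only); eight in ten differences change by 1.3 kcal/mol at most; a lower member can be named at B3LYP-D3(BJ)/def2-SVP in 1,075 pairs: at ωB97M-V/def2-TZVP the same member is lower in 960, the other in 2, and the call is too close in 113; this pair is one of the pairs counted for the class.

Given a further pair from this class, the difference at B3LYP-D3(BJ)/def2-SVP serves as the estimate at ωB97M-V/def2-TZVP, to within 1.3 kcal/mol eight times out of ten; the ranking is kept in 960 of 1,075 ranked pairs; for a single reaction energy the median shift is 1.3 kcal/mol: at least twice a difference's 0.5 kcal/mol; agreement between the two settings is counted; the accuracy of either level is a separate matter.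

Carried over unchanged, this pair's difference would be off by 0.9 kcal/mol, within the 1.3 kcal/mol allowed; at B3LYP-D3(BJ)/def2-SVP as at ωB97M-V/def2-TZVP, the lower reaction energy belongs to the difluoromethyl member.

How often such an estimate holds was counted on some computed cases of the class; for further cases it may hold less often.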